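In `C[CH:1]([NH2:3])[CH2:7][C:4]#N>>C[CH:1]=[CH2:7].N#[C:4][NH2:3]`, N3-C4 forms, C7-C4 and C1-N3 break, and C1-C7 rises to a double bond. A careful reader wants the second case drawn just as exactly: `N#[C:4][CH2:7][CH:1](O)[NH2:3]>>O[CH:1]=[CH2:7].N#[C:4][NH2:3]`. The two reactions differ in one group, the group on C1, which is methyl in one member and hydroxy in the other. The varied group sits directly on a reacting atom, one that gives up its bond to N3.

Three questions have to be answered before anything can be said of this change. Does the barrier differ, and by how much? How far has each bond come at each transition state? What charge sits on the atom that carries the group?

The barrier question needs a convention for the energies: unless something else is named, an energy here is an electronic energy at ωB97M-V/def2-TZVP on geometries from B3LYP-D3(BJ)/def2-SVP in the gas phase, and a barrier is counted from the minimum at the reactant end of the path. In the calculation, going from the methyl member to the hydroxy member lowers the barrier in electronic energy above the minimum at the reactant end of the path at ωB97M-V/def2-TZVP//B3LYP-D3(BJ)/def2-SVP in the gas phase by 3.1 kcal/mol, from 82.6 kcal/mol to 79.5 kcal/mol.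

That one number describes the height of a path and says nothing yet of the bonds. At each transition state, the atoms C1, C7, C4 and N3 form a ring of four atoms. Any talk of progress in that ring needs its terms defined: by bond order is meant the Wiberg bond order in the IAO basis, by charge the IAO charge, at B3LYP-D3(BJ)/def2-SVP.

The group stands on C1, and the bond to examine is C1-N3. How does it stand beside C7-C4? Here, at the transition state of the methyl member, C1-N3 is further along than C7-C4, and C1-N3 is further along than C7-C4 at the transition state of the hydroxy member. Then comes N3-C4, the one new bond. Again the test is C7-C4: at the transition state of the methyl member, N3-C4 is further along than C7-C4, and N3-C4 is further along than C7-C4 at the transition state of the hydroxy member.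

A sceptic still wants the overall measures, and how evenly the bonds change. For the pair, the two members are about the same in the mean share of their change in bond order that the three forming and breaking bonds have made and the synchronicity, all at the transition state. And the position along the path? In the calculation, the transition state is central in both members.

What, then, of the charges? At the atom bearing the group, the charge on C1 at the transition state of the methyl member, 0.01 e, is more negative than that at the transition state of the hydroxy member, 0.20 e. Its neighbour in the ring comes next: the charge on C7 at the transition state of the methyl member, -0.33 e, is more positive than that at the transition state of the hydroxy member, -0.36 e.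

Where does the step end? For the two ends of the path, the reaction energy in electronic energy between the minima at the two ends of the path at ωB97M-V/def2-TZVP//B3LYP-D3(BJ)/def2-SVP in the gas phase for the methyl member, 21.5 kcal/mol, and that for the hydroxy member, 20.6 kcal/mol, are about the same.

One check remains: how do the two barriers read on the method that produced the geometries? The computed values start with a barrier of 74.1 kcal/mol in electronic energy above the minimum at the reactant end of the path at B3LYP-D3(BJ)/def2-SVP in the gas phase for the methyl member. Beside it stands a barrier of 72.4 kcal/mol in electronic energy above the minimum at the reactant end of the path at B3LYP-D3(BJ)/def2-SVP in the gas phase for the hydroxy member.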